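In the step `CN(C)[C:7](=[CH2:2])[CH2:5][N+:8](C)(C)[O-:9]>>CN(C)[C:7]([CH2:2][O:9][N:8](C)C)=[CH2:5]`, a dimethylamino group sits on C7, the middle carbon of a three-carbon chain, and a positively charged nitrogen, N8, sits on the methylene carbon C5 next to it. As drawn, from left to right, this step is a [2,3]-Meisenheimer rearrangement of an allylic amine oxide. The reactant, `[CH2:2]=[C:7]([CH2:5][N+:8](C)(C)[O-:9])N(C)C`, is one overall neutral molecule that bears two formal charges: plus on N8, which carries two methyl groups, and minus on O9, the oxygen bonded to N8. The other end of the chain, C2, is a terminal methylene carbon with two hydrogens, and it holds the double bond of the reactant. The product, `[CH2:5]=[C:7]([CH2:2][O:9][N:8](C)C)N(C)C`, is likewise one molecule, an isomer of the reactant, and no atom in it bears a formal charge. In it O9 stands between C2 and N8, and C5 has become the terminal methylene carbon. C2-O9 is the new bond on the product side, between the oxygen and the methylene end of the reactant's double bond. C5-N8 breaks, and the nitrogen leaves the carbon chain. C2-C7 drops to a single bond, and C7-C5 rises to a double bond. The class is one in which one molecule becomes another; both reaction energies are taken between the reactant and the product, each at its lowest located minimum, the reactant side's energy being taken off the product side's; the geometries, the harmonic frequencies and the energies all come from one level, B3LYP-D3(BJ)/def2-SVP in the gas phase. In electronic energy the reaction energy is -16.6 kcal/mol, with zero-point energy -17.2 kcal/mol: this step's correction comes to -0.6 kcal/mol. Zero-point energy is what vibrations hold even at absolute zero, and the correction is its change from the reactant side to the product side; as many molecules leave as entered, and what changes is how stiff the vibrations are. Over all 17,607 computed steps in which one molecule becomes another, whatever their class, none larger than 26 non-hydrogen atoms, the correction has a median of 0.0 kcal/mol, and four in five lie between -0.9 kcal/mol and +1.9 kcal/mol; for a step whose class is not counted, that gives the rule by the count of molecules: the electronic reaction energy as it stands, margin 1.9 kcal/mol. Counting this class alone, 91 steps give a median correction of -0.6 kcal/mol, four in five between -1.0 kcal/mol and -0.1 kcal/mol; this step's own correction lies inside that range. For a further step of the class: take 0.6 kcal/mol off its electronic reaction energy to obtain the one with zero-point energy; margin 0.5 kcal/mol (how far that range reaches from its median: at least four in five of the counted steps stay within that margin); neither margin says how accurate a reaction energy is at this level: each measures the spread of the correction; the class's margin, 0.5 kcal/mol, is more than half of its median correction's 0.6 kcal/mol: the class's rule tells the sign of the correction rather than its size. Worked on this step, the rule by the count of molecules keeps -16.6 kcal/mol; the calculation has -17.2 kcal/mol; the two lie 0.6 kcal/mol apart, inside the count's margin of 1.9 kcal/mol. With the class's median, -16.6 kcal/mol less 0.6 kcal/mol, the estimate for this step, -17.2 kcal/mol, meets the computed value to the tenth; the nearer estimate is the class's.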